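Notes to self on this one. Start at the reactant end of the path, with every bond still as drawn on the left: `[CH2:7]=[N+:3]=[N-:2].COC(=O)[C:9](NC(C)=O)=[CH2:6]>>COC(=O)[C@@:9]1(NC(C)=O)[N:2]=[N:3][CH2:7][CH2:6]1`. As drawn, from left to right, this step is a 1,3-dipolar cycloaddition of a diazo compound to an alkene.

Left side, molecule by molecule. One is diazomethane, `[CH2:7]=[N+:3]=[N-:2]`: a chain of three heavy atoms, C7, N3 and N2, with a positive formal charge on N3 and a negative one on N2. C7 is a methylene carbon with two hydrogens and nothing else on it, and neither nitrogen bears a substituent. The other molecule, `COC(=O)[C:9](NC(C)=O)=[CH2:6]`, is the alkene. Its double bond runs between C6 and C9. C6 is a bare methylene end with two hydrogens. C9 has no hydrogen: it bears a methyl ester group, attached through the carbonyl carbon, and an acetylamino group, attached through its nitrogen. Both substituents of the alkene stand on that one carbon.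

Now the right side, `COC(=O)[C@@:9]1(NC(C)=O)[N:2]=[N:3][CH2:7][CH2:6]1`. Two bonds form. C7-C6 is the new bond between the two methylene carbons. N2-C9 is the new bond from the end nitrogen to the substituted alkene carbon. So each end of the chain meets one end of the alkene, and N3 stays between N2 and C7. Reading round the product gives C9, N2, N3, C7, C6 and back to C9: a five-membered ring with two neighbouring nitrogens.

The old bonds: C7-N3 drops to a single bond, and C6-C9 drops to a single bond. N3-N2 is drawn double on both sides of the arrow, and the right side carries no formal charges. No atom leaves: the product holds every atom of both molecules.

C9 keeps the ester group and the acetylamino group. As a ring carbon it now has four different neighbours, the ester carbon, the amide nitrogen, N2 and C6, and the product is drawn with one definite configuration there. C6 and C7 end up as neighbouring ring methylene groups.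

Between the two ends of the path lies the saddle point, where the reacting atoms C7, N3, N2, C9 and C6 form a ring of five atoms. How far have C7-C6 and N2-C9 come at that point?

A bond's progress is the share made of its change in Wiberg bond order from end to end of the path; the energies, electronic, in the gas phase, at B3LYP-D3(BJ)/def2-SVP, count from the complex of the two partners. The step has a barrier of 11.9 kcal/mol and a reaction energy of -22.4 kcal/mol. The saddle point has C7-C6 at 2.12 Å (bond order 0.40) and N2-C9 at 2.57 Å (bond order 0.16). The 657 steps of its class, computed alike, have a median of 34% for how far the two forming bonds have come at the saddle point, and eight of ten lie between 27% and 39%; here it is 29% on the mean: this step lies inside that span. Up to a reaction energy of -23.3 kcal/mol, their median, these steps make up the more downhill half, with saddle points at a median of 32%; the other half at 37%: in this class the bonds have come less far at the saddle points of the more downhill steps; this step is of the less downhill half. Three classes computed alike, in the order of their median reaction energies, each with that median and with the median of how far the bonds have come at its saddle points: a diimide reduction of an alkene, 222 steps: -71.4 kcal/mol, 21%; this step's class, 657 steps: -23.3 kcal/mol, 34%; a loss of dihydrogen from a five-membered ring (a 1,4-elimination across the ring), 128 steps: +10.1 kcal/mol, 47%. A next step of this step's class has 7 points to allow for around the class's median: eight of ten or more of its steps keep within that; less far the more downhill that next step is. For steps of this kind the more reliable ωB97M-V/def2-TZVP puts the reaction energy about 8 kcal/mol lower than B3LYP-D3(BJ)/def2-SVP does, which would make it about -30 kcal/mol for this step. At ωB97M-V/def2-TZVP the median reaction energy for this step's class would be about -31 kcal/mol in place of -23.3 kcal/mol.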